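Bonds to make and break, going by `C/[CH:6]=[CH:1]/C(=[OH+])[C:4](Cl)=[CH2:5]>>C[C@@H:6]1[CH2:5][C+:4](Cl)C(O)=[CH:1]1`: C5-C6 has to form, and none breaks outright. C5-C4 and C1-C6 each drop to a single bond. As drawn, from left to right, this step is a Nazarov cyclisation.

The reactant, `[CH2:5]=[C:4](Cl)C(=[OH+])/[CH:1]=[CH:6]/C`, is a protonated ketone and a cation as drawn. Its carbonyl carbon has no label in the drawing; its oxygen carries one hydrogen and the positive charge. That carbon has an alkenyl arm on each side. On one side stands C4, which bears a chlorine and is double-bonded to C5, a terminal methylene carbon with two hydrogens. On the other side stands C1, with one hydrogen, double-bonded to C6. C6 bears one hydrogen and a methyl group, and the double bond between C1 and C6 is drawn trans. Read along the chain, the carbons run C5, C4, the carbonyl carbon, C1, C6: five carbons, with C5 and C6 as its two ends.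

The product, `C[C@H:6]1[CH:1]=C(O)[C+:4](Cl)[CH2:5]1`, has a new five-membered carbon ring, made of those same five carbons and closed by the new bond C5-C6. C6 is now a stereocentre, drawn as one configuration, with its methyl group and one hydrogen. C5 is a ring methylene. C4 bears the chlorine and the positive charge. The oxygen is now a hydroxyl group, on a carbon double-bonded to C1.

Both barriers are electronic energies in the gas phase, counted from the reactant at its lowest located minimum, on geometries from B3LYP-D3(BJ)/def2-SVP. 22.7 kcal/mol at B3LYP/def2-SVP, 21.1 kcal/mol at B3LYP-D3(BJ)/def2-SVP: this step's barrier moves by -1.6 kcal/mol between the two. Its class, 73 steps computed alike, has a median of -1.5 kcal/mol for that change, with eight of ten from -2.3 kcal/mol to -0.6 kcal/mol: this step lies inside that span. For a next step of this class computed alike: add the class's median to the barrier at B3LYP/def2-SVP and allow for 0.9 kcal/mol: in eight of ten or more of these steps the sum lay that near the barrier at B3LYP-D3(BJ)/def2-SVP. For this step too the sum came within the allowance: 21.2 kcal/mol, 0.1 kcal/mol from its barrier at B3LYP-D3(BJ)/def2-SVP; taken as it is, the barrier at B3LYP/def2-SVP misses that at B3LYP-D3(BJ)/def2-SVP by 1.6 kcal/mol; this step is one of the 73 steps counted.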